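Going through `[CH:9]#[CH:6].C[B:1](Cl)[Cl:3]>>C[B:1](Cl)/[CH:9]=[CH:6]\[Cl:3]`, the bonds to make are C9-B1 and C6-Cl3, and the bond to break is B1-Cl3. As drawn, from left to right, this step is a haloboration of an alkyne, boron and the halogen adding to one side over four centres. One partner is acetylene, `[CH:9]#[CH:6]`, a two-carbon alkyne in which C9 and C6 each carry one hydrogen and are joined by a triple bond. The other partner is methylboron dichloride, `C[B:1](Cl)[Cl:3]`: B1 bears a methyl group and two chlorine atoms, and Cl3 is one of those two. In the product, `C[B:1](Cl)/[CH:9]=[CH:6]\[Cl:3]`, a double bond joins C9 and C6, C9 bears boron, C6 bears Cl3, and each carbon has its one hydrogen, with B1 and Cl3 cis across the double bond. B1 now carries the methyl group, one chlorine and the alkenyl carbon C9. The geometries come from B3LYP-D3(BJ)/def2-SVP; the barriers, electronic energies in the gas phase, count from the separated molecules. From B3LYP/def2-SVP to B3LYP-D3(BJ)/def2-SVP this step's barrier goes from 22.1 kcal/mol to 16.7 kcal/mol: by -5.4 kcal/mol. Among the 53 steps of its class computed alike the median move is -8.0 kcal/mol; between -10.4 kcal/mol and -6.1 kcal/mol lie eight of ten: this step lies over the upper end of that span. For a next step of this class computed alike, add the class's median to its barrier at B3LYP/def2-SVP and allow 2.4 kcal/mol either way for the barrier at B3LYP-D3(BJ)/def2-SVP: it held in eight of ten or more of these steps. 5.4 kcal/mol is this step's miss with nothing added, 2.6 kcal/mol its miss with the median added (22.1 kcal/mol gives 14.1 kcal/mol, against 16.7 kcal/mol at B3LYP-D3(BJ)/def2-SVP); the second is outside the allowance. This step belongs to the 53 steps counted.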